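`OC[c:6]1o[n:4][c:1](O)[cH:7]1`

A hydroxymethyl group sits on C6, a hydroxyl group on C1 and one hydrogen on C7 in the isomerisation `OC[c:6]1o[n:4][c:1](O)[cH:7]1>>OC[C:6]12O[N:4]1[C:1](O)=[CH:7]2`. A class here gathers steps in which the same bonds change; in this step a carbon-nitrogen bond forms, an aromatic carbon-carbon bond becomes a double bond, an aromatic carbon-carbon bond becomes a single bond, an aromatic carbon-nitrogen bond becomes a single bond, an aromatic carbon-oxygen bond becomes a single bond and an aromatic nitrogen-oxygen bond becomes a single bond; its fellow members are steps that start from one molecule, from two public data sets, recomputed here. The sorting looks at the changing bonds and at which of them share an atom, at nothing beyond in the molecule; the members hold up to 10 non-hydrogen atoms. The reactant is an isoxazole, a five-membered ring that runs from C6 through the ring oxygen, N4, C1 and C7 and back to C6. N4 carries no substituent, and the ring oxygen links it to C6. As drawn, the ring holds its two double bonds at C6-C7 and C1-N4. A new bond, C6-N4, forms across the ring between the two atoms that flank the oxygen. C6-C7 drops to a single bond, C1-C7 rises to a double bond, and C1-N4 drops to a single bond. The product `OC[C:6]12[CH:7]=[C:1](O)[N:4]1O2` is a bicycle with two new rings that share C6-N4: a three-membered ring of C6, N4 and the oxygen, and a four-membered ring of C6, C7, C1 and N4. C6 now bears four bonds to non-hydrogen atoms, N4 bears three ring bonds, and the hydroxyl group stands on C1, one end of the new double bond. Gas phase, electronic energies, barriers from the minimum at the reactant end of the path; the geometries come from B3LYP-D3(BJ)/def2-SVP. -3.8 kcal/mol: by so much this step's barrier moves from B3LYP-D3(BJ)/def2-SVP, 90.6 kcal/mol, to ωB97M-V/def2-TZVP, 86.8 kcal/mol. Its class, 33 steps computed alike, has a median of -3.3 kcal/mol for that change, with eight of ten from -4.0 kcal/mol to -2.8 kcal/mol: this step lies inside that span. The barrier at B3LYP-D3(BJ)/def2-SVP with the class's median added came within 0.7 kcal/mol of the barrier at ωB97M-V/def2-TZVP in eight of ten or more of these steps: allow for as much on a next step of the class. If nothing is added, this step's barrier at B3LYP-D3(BJ)/def2-SVP is 3.8 kcal/mol off the one at ωB97M-V/def2-TZVP; the sum with the median, 87.3 kcal/mol, is 0.5 kcal/mol off, within the allowance. This step belongs to the 33 steps counted.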